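`c1ccc([N+:3](=[CH2:9])[O-:1])cc1.C/[CH:7]=[CH:4]/C`

Reading the drawing, for my own later use. N3 carries a phenyl ring and is bonded to O1 and to C9, a methylene end. N3 has the formal positive charge, O1 has the formal negative one, and the double bond runs between N3 and C9. On the other partner, C7 and C4 are joined by a double bond drawn trans, and each of these two carbons carries one methyl group and one hydrogen. No other group sits on or next to the reacting atoms. The step as drawn: `c1ccc([N+:3](=[CH2:9])[O-:1])cc1.C/[CH:7]=[CH:4]/C>>C[C@H:7]1[CH2:9][N:3](c2ccccc2)[O:1][C@@H:4]1C`.

As drawn, from left to right, this step is a 1,3-dipolar cycloaddition of a nitrone to an alkene.

Bookkeeping from the drawing: two bonds form, C9-C7 and O1-C4. C9-N3 drops to a single bond, and C7-C4 drops to a single bond. On the product side, C9 sits between N3 and C7, and O1 sits between N3 and C4. N3 ends up with three single bonds, to the phenyl ring, to C9 and to O1. The phenyl ring stays on N3, the methyl groups stay on C7 and C4, and both formal charges are gone. The product as drawn has a five-membered ring with a nitrogen and an oxygen side by side, and it has stereocentres at C7 and C4.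

Now for the calculation. The setting, unless another is named: electronic energy, B3LYP-D3(BJ)/def2-SVP, the gas phase, with a barrier measured from the complex of the two partners. By bond order is meant the Wiberg bond order in the IAO basis. Along the path the bonds change in one stage.

The atoms to watch are C9 and C7 on one side, O1 and C4 on the other. The point at 27% of the stretch of the path in which the bonds change has an electronic energy at B3LYP-D3(BJ)/def2-SVP in the gas phase of 10.7 kcal/mol above the complex of the two partners, with 2.43 Å for C9-C7 (bond order 0.16), 2.41 Å for O1-C4 (0.13).

Where does the transition state lie? The transition state lies at 45% of the stretch of the path in which the bonds change. What do C9-C7 and O1-C4 measure at that place? The point at 45% of the stretch of the path in which the bonds change has an electronic energy at B3LYP-D3(BJ)/def2-SVP in the gas phase of 13.3 kcal/mol above the complex of the two partners, with 2.18 Å for C9-C7 (bond order 0.37), 2.24 Å for O1-C4 (0.28). How high is the barrier? The calculation comes to a barrier that comes to 13.3 kcal/mol in electronic energy above the complex of the two partners at B3LYP-D3(BJ)/def2-SVP in the gas phase. Beside it stands a barrier that comes to 17.7 kcal/mol in electronic energy above the complex of the two partners at ωB97M-V/def2-TZVP//B3LYP-D3(BJ)/def2-SVP in the gas phase. How far have the bond changes come at the transition state? Judged by how far the bond changes have come at the transition state, 34% on average (under 40% early, over 60% late), the transition state is early; the per cent of the stretch says where it lies on the way, which is another measure.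

Past the top, keep looking at C9-C7 and O1-C4. The point at 96% of the stretch of the path in which the bonds change has an electronic energy at B3LYP-D3(BJ)/def2-SVP in the gas phase of 19.6 kcal/mol below the complex of the two partners, with 1.59 Å for C9-C7 (bond order 0.94), 1.66 Å for O1-C4 (0.81). From the point at 96% of that stretch the energy has 10.2 kcal/mol yet to fall to the minimum at the product end of the path. The calculation puts the whole step at a reaction energy that comes to -29.8 kcal/mol in electronic energy between the minima at the two ends of the path at B3LYP-D3(BJ)/def2-SVP in the gas phase.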